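`[CH2:3]=[O+:1][O-:5].COC(=O)[C:6](SC)=[CH2:7]>>COC(=O)[C:6]1(SC)[CH2:3][O:1][O:5][CH2:7]1`

`[CH2:3]=[O+:1][O-:5].COC(=O)[C:6](F)=[CH2:7]>>COC(=O)[C:6]1(F)[CH2:3][O:1][O:5][CH2:7]1`

One class holds both reactions shown: taken from left to right as drawn, either one is a 1,3-dipolar cycloaddition of a carbonyl oxide to an alkene.

Common to both reactions is the carbonyl oxide on the left-hand side: C3 is doubly bonded to the central O1, which bears a formal positive charge, and O1 is singly bonded to the terminal O5, which bears a formal negative charge. The second molecule on that side is, in each case, an alkene in which C6 is doubly bonded to the methylene carbon C7 and bears a methoxycarbonyl group. The right-hand side of each reaction is one uncharged molecule with a five-membered ring. The ring runs from C3 through O1, O5 and C7 to C6, and closes with the bond from C6 back to C3. Two bonds are new on this side: C3-C6 and O5-C7. C3-O1 and C6-C7, both double on the left-hand side, each drop to a single bond. The one group changed is the other substituent on C6: a methylthio group in the methylthio member, a fluoro group in the fluoro member. On the left-hand side this group sits directly on C6, an alkene carbon whose bonds change. On the right-hand side it sits on the same atom, now a ring carbon joined to C3 and C7.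

A reaction energy is, for both members, the difference between the separate, relaxed molecules of the two sides, left-hand side subtracted from right-hand side; the level B3LYP-D3(BJ)/def2-SVP and the gas phase are common to the four reaction energies; a difference of 1.0 kcal/mol or less is too close to call; above that, the lower reaction energy is the more negative or less positive one; the four numbers rest on the structures optimised at B3LYP-D3(BJ)/def2-SVP, on which the harmonic frequencies are computed at the same level; each free energy is that of ideal gases at 1 atm and 298.15 K; both reactions join two molecules into one; the entropy lost with the free motion of two molecules enters only the free energy, with a plus sign.

Taken in electronic energy, the reaction energy is -63.5 kcal/mol in the methylthio member's case and -64.0 kcal/mol in the fluoro member's; with a difference of 0.5 kcal/mol no lower member is named.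

In free energy the methylthio member shows a reaction energy of -45.7 kcal/mol, the fluoro member one of -46.9 kcal/mol; the difference comes to 1.2 kcal/mol, and the lower value belongs to the fluoro member.

Run the fluoro member's reaction forwards and the methylthio member's backwards, on paper: the energy of that exchange is the fluoro member's reaction energy less the methylthio member's.

The step from electronic energy to free energy changes the reaction energy of the methylthio member by +17.8 kcal/mol and that of the fluoro member by +17.1 kcal/mol; that takes the difference from -0.5 kcal/mol to -1.2 kcal/mol: a change of 0.7 kcal/mol.

Within the class (196 counted pairs from 175 reactions), 0.4 kcal/mol is the median size of a difference's change, 17.9 kcal/mol that of a reaction energy's shift; in eight pairs out of ten the change is 0.8 kcal/mol or less; a lower member is named in electronic energy in 136 pairs; in free energy that member stays lower in 121, gives way in none, and the call is too close in 15; this pair was itself counted.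

Given a further pair from this class, take the difference in free energy to be its value in electronic energy: within 0.8 kcal/mol of that value eight times out of ten; in 121 of the 136 ranked pairs the lower member stays the same; the 0.4 kcal/mol of a difference compares with 17.9 kcal/mol for a reaction energy on its own: at least double; agreement between the two settings is counted; the accuracy of the harmonic treatment is a separate matter.

This pair: a change of 0.7 kcal/mol in the difference, within the 0.8 kcal/mol that covers eight pairs in ten; no ranking can be given in electronic energy; in free energy the fluoro member is the lower.

How often such an estimate holds was counted on some computed cases of the class; for further cases it may hold less often.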